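Whoever made the forecast could see the structures, the bonds that change, the level, the medium and what was asked, and could see no number of the calculation. The step as drawn is `CN1[CH2:3][C:5](c2ccc(C#N)cc2)=[C:8](C)[CH2:7]1>>Cn1[cH:3][c:5](-c2ccc(C#N)cc2)[c:8](C)[cH:7]1.[H][H]`. The step drawn here, read from left to right, is a loss of dihydrogen from a five-membered ring (a 1,4-elimination across the ring).

Reading the drawing from the left, the ring has five atoms: the nitrogen, C3, C5, C8 and C7. The nitrogen carries a methyl group. C5 carries a phenyl ring with a cyano group opposite the point of attachment, C8 carries a methyl group, and C5 and C8 share the ring double bond. C3 and C7 are the two saturated ring carbons on either side of the nitrogen, and each holds two hydrogens. On the drawing H3-C3 and C7-H7 break and H3-H7 forms, and each of these two carbons keeps one hydrogen in the product.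

The forecaster expected H3 and H7 to leave in one move, with the new bond between them forming as the old ones broke. It reasoned that the cost of the step would lie in two strong carbon-hydrogen bonds breaking at once, with the hydrogens passing through a six-centre arrangement. The forecaster thought that the nitrogen lone pair and the aryl group on C5 should ease that cost somewhat, because the new aromatic ring would already be taking shape along the way. It concluded that this balance would give one figure for the barrier in free energy.

For the top of the climb, the forecaster reasoned that the ring would be close to symmetric about the nitrogen. The forecaster judged that the two breaking bonds should therefore stretch about equally and reach one common length. The forecaster argued that a step with a strong pull toward products and a barrier dominated by bond breaking would be neither early nor late, and that its transition state would be central.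

What I want from the calculation is how hard the step is and what the top looks like. The level is M06-2X/def2-TZVP//B3LYP-D3(BJ)/def2-SVP in the gas phase and the energies are given in free energy (low modes after Grimme, 1 M), unless something else is named; a barrier is counted from the reactant at its lowest located minimum. For the step as a whole there is a reaction energy in free energy (low modes after Grimme, 1 M) between the separate, relaxed molecules of the two sides at M06-2X/def2-TZVP//B3LYP-D3(BJ)/def2-SVP in the gas phase that comes to -7.5 kcal/mol. To get there the molecule has to clear a 44.6 kcal/mol barrier in free energy (low modes after Grimme, 1 M) above the reactant at its lowest located minimum at M06-2X/def2-TZVP//B3LYP-D3(BJ)/def2-SVP in the gas phase. The blind forecast of 40.0 kcal/mol for the barrier in free energy (low modes after Grimme, 1 M) above the reactant at its lowest located minimum at M06-2X/def2-TZVP//B3LYP-D3(BJ)/def2-SVP in the gas phase came out 4.6 kcal/mol too low.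

What moves at the top? The saddle point carries a single imaginary frequency of 1629i cm-1. H3-H7 makes up 58% of the stretching of the three forming and breaking bonds in the imaginary mode. H3-C3 makes up 21% of the stretching of the three forming and breaking bonds in the imaginary mode, and C7-H7 makes up 21% of the stretching of the three forming and breaking bonds in the imaginary mode.

Now the bonds one at a time, starting on the side of the ring that leads to the aryl group. The optimised structures have H3-C3 measuring 1.12 Å at the reactant end of the path and H3-C3 measuring 1.49 Å at the transition state. The forecast of 1.45 Å for H3-C3 came out 0.04 Å too short, which counts as a hit. On the other side of the nitrogen, next to the carbon with the methyl group as neighbour, the structures have C7-H7 measuring 1.12 Å at the reactant end of the path and C7-H7 measuring 1.52 Å at the transition state. The forecast of 1.45 Å for C7-H7 came out 0.07 Å too short, which counts as a hit. Between the two departing hydrogens the calculation has H3-H7 measuring 1.11 Å and H3-H7 measuring 0.76 Å at the product end of the path.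

How much of each bond is left at the saddle point, and where has the electron count gone? Bond orders are Wiberg bond orders in the IAO basis and charges are IAO charges, at B3LYP-D3(BJ)/def2-SVP. The hydrogen leaving C3 appears as H3 with a charge of 0.09 e at the reactant end of the path and H3 with a charge of -0.02 e at the transition state. Its partner on the far side appears as H7 with a charge of 0.09 e at the reactant end of the path and H7 with a charge of -0.02 e at the transition state. The carbon that holds the first of them appears as C3 with a charge of -0.13 e at the reactant end of the path and C3 with a charge of -0.09 e at the transition state, and the other carbon as C7 with a charge of -0.13 e at the reactant end of the path and C7 with a charge of -0.09 e at the transition state.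

As for the timing of the changes, along the path the bonds change in one stage. Along the path C7-H7 and H3-C3 change together, and along the path C7-H7 and H3-H7 change together.

The three bonds on the drawing stand at a bond order of 0.49 for H3-C3 at the transition state, a bond order of 0.47 for C7-H7 and a bond order of 0.40 for H3-H7. Inside the ring the saddle point has a bond order of 1.17 for C3-C5, a bond order of 1.20 for C8-C7 and a bond order of 1.54 for C5-C8.

Measured against the two ends of the path, H3-C3 stands at 47% of its change in bond order, and C7-H7 stands at 49% of its change in bond order. H3-H7 stands at 40% of its change in bond order. At the transition state, C7-H7 and H3-C3 are about equally far along. On average the three forming and breaking bonds stand at 45% of their change in bond order at the transition state. On the position of the saddle point along the path: the blind forecast that the transition state would be central holds: the saddle point is central.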